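Let us start with what the forecaster had in front of it: the drawn structures, the list of bonds that change, the level and the medium, and what was being asked. It had no number from the calculation: no energy, no distance, no bond order. Here is the board, with the reaction as drawn: `[C@]1(C[C@@H](OC1=O)C(C)(C)O)([C@@]([O-:6])(OC)[NH+:8]1CCCC1)[C@H]1CC(OC1(C)C)=O.[c:10]1(=[O:1])[nH:5]cccc1>>CC1(OC(C[C@@H]1[C@@]1(C[C@@H](OC1=O)C(C)(O)C)[C@](OC)([OH:6])[N:8]1CCCC1)=O)C.[OH:1][c:10]1[n:5]cccc1`.

What happens here is a proton relay via 2-pyridone that turns a zwitterionic tetrahedral adduct into the neutral one.

Let us read the left side slowly. The substrate, `[O-:6][C@@]([NH+:8]1CCCC1)(OC)[C@@]1(C(=O)O[C@H](C1)C(C)(O)C)[C@H]1CC(=O)OC1(C)C`, holds O6 with a negative charge and N8 with a positive charge, and both sit on one carbon that also bears the methoxy group. H8 sits on N8. The pyridone, `c1[nH:5][c:10](ccc1)=[O:1]`, has H5 on N5 and O1 on C10. On the right side O6 carries the former H5 and O1 carries the former H8. So O6-H5 forms and H8-O1 forms, while N8-H8 breaks and N5-H5 breaks.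

What would someone make of this with no computer at hand? The forecaster reasoned that charges on atoms bound to the same carbon should be very costly with nothing to screen them. Neutralising them should release a great deal of energy. The forecaster expected that release to pay for the hydroxy tautomer of the pyridone, which it mistook for the less favourable one (on its own in the gas phase, that tautomer is slightly the more stable). The reactant should then be a shallow and high-lying well. The forecaster reasoned from that well to its figure for the barrier. It expected zero-point and thermal corrections to shrink that figure further. For the lengths, the forecaster pictured O6 pulling H5 first. The transition state should then mainly concern H8 moving from N8 to O1. The forecaster argued that so favourable a step should make this transfer somewhat early. H8 should lie closer to N8 than to O1, and it should be stretched beyond a normal bond to nitrogen.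

We turn to the calculation. The neural network potential OrbMol v2 gave both geometries and energies. Numbers mean gas-phase free energy (1 atm, 298 K, low modes after Grimme), counted from the minimum on the reactant side, unless noted; at the reactant end the molecules lie together as a single complex.

Comparing the two sides, we write down a reaction energy of 0.5 kcal/mol, between the path's two minima, the products lying together as one complex. At this level and between these minima, the step does not give the large release of energy that the forecaster expected. The height of the step comes out as a barrier of 5.2 kcal/mol. The blind forecast of 3.0 kcal/mol for the barrier lies 2.2 kcal/mol under the calculated value. The path was traced from a single starting conformer.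

Now the protons, one picture at a time. Take H5. The reactant has an N5-H5 separation of 1.04 Å at the start of the path, and the product has O6-H5 at 1.00 Å at the product end of the path. The saddle point shows N5-H5 measuring 1.29 Å in the transition state beside O6-H5 measuring 1.20 Å in the transition state. GFN2-xTB yielded the Wiberg bond orders. Around H5 the saddle point carries N5-H5 with a bond order of 0.42 at the transition state and O6-H5 with a bond order of 0.45. Around H8 it carries N8-H8 with a bond order of 0.51 and H8-O1 with a bond order of 0.37. In the pyridone we note O1-C10 with a bond order of 1.34.

We come to the two lengths at H8. The reactant has N8-H8 at 1.04 Å at the start of the path, and the saddle point has N8-H8 measuring 1.22 Å in the transition structure. The guess of 1.22 Å for N8-H8 is exactly the calculated value. On the oxygen side the product has an H8-O1 distance of 0.99 Å at the product end of the path. At the transition state, H8-O1 in the transition state, 1.28 Å, is longer than O6-H5, 1.20 Å. The blind guess of 1.33 Å for H8-O1 at the transition state is 0.05 Å longer than the calculated value. The potential imitates ωB97M-V/def2-TZVPD. To agree with DFT on like steps, the energy of the saddle point was lowered by three tenths of a kcal/mol.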